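The bonds to be made and broken are read from the drawn reaction `COB(OC)[C@@H]1[C@@H](C)[C@@H:3]2[N:6]=[N:2][C@H:1]1[CH:4]=[N:7]2>>COB(OC)[C@@H]1[C@@H](C)[CH:3]=[N:7][CH:4]=[CH:1]1.[N:2]#[N:6]`: C1-N2 and N6-C3 break, and no pair of atoms that stands apart on the left is joined on the right. As drawn, from left to right, this step is a retro-Diels-Alder loss of dinitrogen from the bicyclic adduct of an azine and an alkene. The reactant is a bicycle with three bridges of two atoms each. C1 and C3 are its bridgehead carbons, and each carries one hydrogen. One bridge is the pair N2 and N6, joined by a double bond, with N2 bonded to C1 and N6 bonded to C3. Another is the pair C4 and N7, also joined by a double bond, with C4, which carries one hydrogen, bonded to C1, and N7 bonded to C3 by a single bond. The third bridge consists of two unlabelled saturated carbons: the one bonded to C1 bears the dimethoxyboryl group, and the one bonded to C3 bears a methyl group. Two molecules stand on the product side. One is dinitrogen, built from N2 and N6, and N2-N6 is drawn there as a triple bond. The other is a single six-membered ring with one nitrogen atom. In that ring C3-N7 rises to a double bond, N7-C4 drops to a single bond, and C1-C4 rises to a double bond. Electronic energies in the gas phase are used throughout; one set of geometries, optimised at B3LYP-D3(BJ)/def2-SVP, serves both levels; reaction energies are differences between the separate, relaxed molecules of the two sides. From M06-2X/def2-TZVP to ωB97M-V/def2-TZVP this step's reaction energy goes from -36.0 kcal/mol to -33.9 kcal/mol: a shift of +2.1 kcal/mol. Among the 538 steps counted for this class, shifts run from +1.8 kcal/mol to +2.5 kcal/mol in eight cases of ten, with a median of +2.1 kcal/mol; this step, one of those counted, lies inside that span. As to a further step of the class, add 2.1 kcal/mol to its reaction energy at M06-2X/def2-TZVP to estimate the one at ωB97M-V/def2-TZVP, usually to within 0.4 kcal/mol, as far as that span reaches from the median; what the margin covers is the shift's spread among the counted steps, not the error of either level. Worked on this step, -36.0 kcal/mol plus 2.1 kcal/mol makes -33.9 kcal/mol: the value at ωB97M-V/def2-TZVP, to the tenth.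

How often such an estimate holds was counted on some computed cases of the class; for further cases it may hold less often.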